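`N#C[C:2]1=[C:6](c2cccc(F)c2)[O:4][C:8](=[O:10])[C:7]1=[O:3]>>N#C[C:2]([C:6](c1cccc(F)c1)=[O:4])=[C:7]=[O:3].[C-:8]#[O+:10]`

`CCC[C:6]1=[C:2](C#N)[C:7](=[O:3])[C:8](=[O:10])[O:4]1>>CCC[C:6]([C:2](C#N)=[C:7]=[O:3])=[O:4].[C-:8]#[O+:10]`

The pair shown is made of two reactions of a single class: from left to right as drawn, a loss of carbon monoxide from a furan-2,3-dione to an alpha-oxoketene each time.

Same in both members: one molecule on the left-hand side, two molecules on the right-hand side, and one set of labelled atoms. On the left-hand side stands a five-membered ring running C2, C6, O4, C8, C7, with O10 as the carbonyl oxygen on C8, O3 as the carbonyl oxygen on C7, and a cyano group on C2. On the right-hand side stand the open-chain alpha-oxoketene and carbon monoxide. Two bonds are gone, O4-C8 and C8-C7, and the ring is gone with them. O4-C6 rises to a double bond, giving a ketone at C6. C7-C2 rises to a double bond, giving the ketene unit of C2, C7 and O3. C2-C6 drops to a single bond. C8 and O10 make up the carbon monoxide, with C8-O10 drawn as a triple bond, a formal minus charge on C8 and a formal plus charge on O10.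

The one group changed sits on C6 on both sides, directly on an atom whose bonds change, and one atom away from C8-bound O4 on the left-hand side. The 3-fluorophenyl member has a ring carbon bonded to C6, with the fluorine at the meta position of that ring, further off. The propyl member has the end carbon of its chain bonded to C6.

What is compared throughout is the electronic reaction energy in the gas phase; lower means further towards the negative; at 1.0 kcal/mol or less apart, two reaction energies are too close to call; one definition serves both members: right-hand side less left-hand side, taken between the separate, relaxed molecules of the two sides; at neither level is a structure relaxed again: reactants and products stand as optimised at B3LYP-D3(BJ)/def2-SVP.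

At B3LYP-D3(BJ)/def2-SVP the 3-fluorophenyl member shows a reaction energy of 26.5 kcal/mol, the propyl member one of 23.2 kcal/mol; the difference comes to 3.3 kcal/mol, and the lower value belongs to the propyl member.

Taken at B3LYP-D3(BJ)/def2-TZVP, the reaction energy is 19.5 kcal/mol in the 3-fluorophenyl member's case and 16.7 kcal/mol in the propyl member's; the difference comes to 2.8 kcal/mol, and the lower value belongs to the propyl member.

The propyl member's reaction energy less the 3-fluorophenyl member's equals the energy of an exchange on paper, in which the propyl member's reaction runs forwards and the 3-fluorophenyl member's backwards.

The 3-fluorophenyl member's reaction energy shifts by -7.0 kcal/mol between B3LYP-D3(BJ)/def2-SVP and B3LYP-D3(BJ)/def2-TZVP; the propyl member's shifts by -6.5 kcal/mol; the difference was -3.3 kcal/mol and becomes -2.8 kcal/mol: a change of 0.5 kcal/mol.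

From 238 reactions of this class 345 pairs were formed and counted: a reaction energy shifts by 6.5 kcal/mol in the median, a difference by 0.3 kcal/mol (sizes only); eight in ten differences change by 0.7 kcal/mol at most; of 200 pairs with a lower member at B3LYP-D3(BJ)/def2-SVP, that member is still the lower at B3LYP-D3(BJ)/def2-TZVP in 190, the other one in none, and the call is too close in 10; this pair was itself counted.

If a further pair from the class is to be judged, take the difference at B3LYP-D3(BJ)/def2-TZVP to be its value at B3LYP-D3(BJ)/def2-SVP: within 0.7 kcal/mol of that value eight times out of ten; in 190 of the 200 ranked pairs the lower member stays the same; one reaction energy alone shifts by 6.5 kcal/mol in the median, at least double the 0.3 kcal/mol of a difference; the accuracy of either level is not what these counts test.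

Held against that rule, this pair's difference changes by 0.5 kcal/mol, within the rule's 0.7 kcal/mol; the propyl member stays the lower member, at B3LYP-D3(BJ)/def2-SVP and at B3LYP-D3(BJ)/def2-TZVP.

How often such an estimate holds was counted on some computed cases of the class; for further cases it may hold less often.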